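Notes to self on the hydrogen shift in the cyclopentyl diene, starting at the reactant end, with every bond still as drawn. The reactant is `C1CCC([C:8](=[CH2:2])/[CH:5]=[CH:3]\[CH3:1])C1`. Reading the labels: C8 carries the cyclopentyl ring and a double bond to the methylene end C2. C8 is singly bonded to C5, C5 is doubly bonded to C3, and C3 carries the methyl carbon C1. H1 is one of the hydrogens on C1. The product is `C1CCC(/[C:8]([CH3:2])=[CH:5]/[CH:3]=[CH2:1])C1`, and there the former H1 sits on C2, which has become a methyl group, while C1 has become a terminal methylene end.

Bookkeeping from the two drawings. H1-C1 breaks. H1-C2 forms. C1-C3 rises to a double bond and C5-C8 rises to a double bond. C3-C5 drops to a single bond and C8-C2 drops to a single bond. The cyclopentyl ring is a spectator and keeps all its bonds. Whole reaction, for reference: `C1CCC([C:8](=[CH2:2])/[CH:5]=[CH:3]\[CH3:1])C1>>C1CCC(/[C:8]([CH3:2])=[CH:5]/[CH:3]=[CH2:1])C1`.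

Questions to carry along the path. Where in the stretch of bond changes does the transition state lie? How do the break at C1 and the new bond at C2 compare at the top? Does the path show anything besides one hump? How high is the barrier?

Conventions, so I do not mix things up when I reread this: the charges are IAO charges and the bond orders are of Wiberg's kind, in the IAO basis. Also, the level is B3LYP-D3(BJ)/def2-SVP in the gas phase and the energies are given in electronic energy, unless something else is named; a barrier is counted from the minimum at the reactant end of the path.

Start of the stretch. The thing to look at is H1 and its two distances, the one to its own carbon C1 and the one across to C2: at 1% of the stretch of the path in which the bonds change the electronic energy at B3LYP-D3(BJ)/def2-SVP in the gas phase is 12.7 kcal/mol above the minimum at the reactant end of the path, with H1-C2 at 2.05 Å (bond order 0.05), H1-C1 at 1.11 Å (0.90).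

Next thing to check is the top of the path, with the same two distances in view. In the calculation, the transition state comes at 50% of the stretch of the path in which the bonds change. The structure there: at 50% of the stretch of the path in which the bonds change the electronic energy at B3LYP-D3(BJ)/def2-SVP in the gas phase is 32.4 kcal/mol above the minimum at the reactant end of the path, with H1-C2 at 1.44 Å (bond order 0.46), H1-C1 at 1.43 Å (0.47). On the comparison of the two bonds to hydrogen, at the transition state, H1-C1 and H1-C2 are about equally far along. For the character of the saddle point, judged by how far the bond changes have come, the transition state is central.

On the shape of the profile, the path has a single stage.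

Then the product side. Same two distances again, now with H1 past the top: at 74% of the stretch of the path in which the bonds change the electronic energy at B3LYP-D3(BJ)/def2-SVP in the gas phase is 22.0 kcal/mol above the minimum at the reactant end of the path, with H1-C2 at 1.15 Å (bond order 0.80), H1-C1 at 1.77 Å (0.13).

Finally the height. The path's own level gives a barrier in electronic energy above the minimum at the reactant end of the path at B3LYP-D3(BJ)/def2-SVP in the gas phase that comes to 32.4 kcal/mol. A single point on the same geometries yields a barrier in electronic energy above the minimum at the reactant end of the path at ωB97M-V/def2-TZVP//B3LYP-D3(BJ)/def2-SVP in the gas phase that comes to 36.8 kcal/mol.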